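What could the forecaster see, and what was kept from it? It saw the two drawn structures, the list of bonds that change, the level and the medium; it saw no number. The reactant is `[H]/N=C(\C=C(C)C)NC` and the product is `[H]/N=C1\[CH-]C(C)(C)[N@H+]1C`. With the reacting atoms labelled, the step is `[H]/N=[C:4](\[CH:7]=[C:1](C)C)[NH:6]C>>[H]/N=[C:4]1\[CH-:7][C:1](C)(C)[N@H+:6]1C`. Read as drawn, N6 carries one hydrogen and one methyl group and is bonded to C4. C4 is bonded to C7, and C7 is joined by a double bond to C1, which bears two methyl groups. The N6-C1 bond forms, so a ring of four atoms closes: N6, C4, C7 and C1. In the product as drawn, N6 has a formal positive charge and C7 a formal negative one.

How did the reasoning go from there? The forecaster reasoned that the dimethyl-bearing alkene end would be a poor target for an incoming nitrogen. It thought that the lone pair on the attacking nitrogen would be shared with the neighbouring imine and should be less available than that of a plain amine. The forecaster argued that a small ring with separated charges, with no surroundings to steady them, should lie high above the reactant. From this the forecaster inferred that the transition state would be late, that the new bond should already be close to its final length there, and that the barrier should be set by the costly product.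

What has to be known to test this? To begin with, how the path is built: the path runs in one stage. Next comes the geometry of the new bond. The calculation gives N6-C1 at 1.96 Å at the transition state, and at the far side it gives N6-C1 at 1.56 Å at the product end of the path. A length alone says nothing on how much bonding is present, which calls for a convention: charges are IAO charges and bond orders are Wiberg bond orders in the IAO basis. At the saddle point the calculation finds a bond order of 0.50 for N6-C1 at the transition state, and N6-C1 stands at 57% of its change in bond order. The other three ring bonds can be asked the same question. The calculation gives a bond order of 1.22 for C1-C7, a bond order of 1.31 for C4-C7 and a bond order of 0.88 for N6-C4. Where does the charge sit on the two atoms that join? At the start the calculation gives N6 with a charge of -0.34 e at the reactant end of the path and C1 with a charge of 0.05 e. At the saddle point it gives N6 with a charge of -0.23 e at the transition state and C1 with a charge of 0.21 e.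

Only now do the energies matter, and they need their convention: the level is B3LYP-D3(BJ)/def2-SVP in the gas phase and the energies are given in electronic energy, unless something else is named; a barrier is counted from the minimum at the reactant end of the path. How high is the climb? The calculation gives a barrier of 57.9 kcal/mol in electronic energy above the minimum at the reactant end of the path at B3LYP-D3(BJ)/def2-SVP in the gas phase. And where does the path end? It gives a reaction energy of 45.2 kcal/mol in electronic energy between the minima at the two ends of the path at B3LYP-D3(BJ)/def2-SVP in the gas phase.

Now the verdicts, item by item. On the length of the new bond: the blind forecast of 1.82 Å for N6-C1 at the transition state came out 0.14 Å too short, which counts as a hit. On the position of the saddle point: the blind forecast that the transition state would be late does not hold: the saddle point is central. On the barrier: the blind forecast of 46.0 kcal/mol for the barrier in electronic energy above the minimum at the reactant end of the path at B3LYP-D3(BJ)/def2-SVP in the gas phase came out 11.9 kcal/mol too low.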